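When the two ends of `C=[S+][O-]` close onto the triple bond of `C#Cc1ccc(C(C)=O)cc1`, which end do we find on the carbon that carries the ring with the acetyl group?

Let us put the labels on the board: `[CH2:2]=[S+:1][O-:3]` and `CC(=O)c1ccc([C:4]#[CH:5])cc1`. The three-atom unit runs C2, S1, O3, with S1 in the middle and formal charges on S1 and O3. In the alkyne, C4 carries the ring and C5 carries a hydrogen. We have two ways to pair these atoms, and we name each path by what the substituted carbon C4 meets. On the substituted carbon at carbon path, C2-C4 and O3-C5 form, and we arrive at `CC(=O)c1ccc([C:4]2=[CH:5][O:3][S:1][CH2:2]2)cc1`. On the substituted carbon at oxygen path, C2-C5 and O3-C4 form, and we arrive at `CC(=O)c1ccc([C:4]2=[CH:5][CH2:2][S:1][O:3]2)cc1`. Each product has a ring of five atoms, and the two rings differ in their sequence: C4, C5, O3, S1, C2 in one, and C4, O3, S1, C2, C5 in the other. In both, C2-S1 drops to a single bond and C4-C5 drops to a double bond. At each transition state, the reacting atoms form a ring of five atoms.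

We need one convention on the board for what comes next: charges are IAO charges and bond orders are Wiberg bond orders in the IAO basis, at B3LYP-D3(BJ)/def2-SVP. Now we can put our questions. How far has each new bond come at each transition state? How high is each barrier? And what becomes of the charge on O3, the atom that enters with the formal negative charge?

We start with the substituted carbon at carbon path. Here the optimised structure tells us that O3-C5 and C2-C4 are about equally far along at the transition state of the substituted carbon at carbon path. Its two alkyne carbons carry -0.08 e on C4 at the transition state of the substituted carbon at carbon path and -0.10 e on C5.

Now we turn to the substituted carbon at oxygen path, where C2 meets C5 and O3 meets C4. Which new bond has come further here? In the calculation, at the transition state of the substituted carbon at oxygen path, C2-C5 is further along than O3-C4. The two alkyne carbons of this structure carry -0.21 e on C5 at the transition state of the substituted carbon at oxygen path and 0.03 e on C4.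

What do the two structures share? Set side by side, the two paths are about the same in the mean share of their change in bond order that the two forming bonds have made and the charge on C2, all at the transition state. As for the position along the path, the transition state is early in both paths.

Next we write up the heights on the board. Barriers are counted from the separated molecules; unless something else is named they are given in electronic energy, in the gas phase, at ωB97M-V/def2-TZVP//B3LYP-D3(BJ)/def2-SVP. Taking the two saddle points in turn, going from the substituted carbon at oxygen path to the substituted carbon at carbon path raises the barrier in electronic energy above the separated molecules at ωB97M-V/def2-TZVP//B3LYP-D3(BJ)/def2-SVP in the gas phase by 2.9 kcal/mol, from 20.5 kcal/mol to 23.4 kcal/mol. With both of these values in front of us, the substituted carbon at oxygen path is favoured over the substituted carbon at carbon path, of the paths computed. Beside that stands a second comparison of barriers: the barrier in electronic energy above the separated molecules at B3LYP-D3(BJ)/def2-SVP in the gas phase on the substituted carbon at carbon path, 12.9 kcal/mol, is higher than that on the substituted carbon at oxygen path, 9.5 kcal/mol.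

And what about the two products? For these, the reaction energy in electronic energy between the separate, relaxed molecules of the two sides at ωB97M-V/def2-TZVP//B3LYP-D3(BJ)/def2-SVP in the gas phase on the substituted carbon at oxygen path, -53.2 kcal/mol, is lower than that on the substituted carbon at carbon path, -51.8 kcal/mol.

Let us return to the transition states and to what differs between them. How evenly have the two new bonds come along on each path? We find that the synchronicity at the transition state of the substituted carbon at oxygen path, 0.51, is smaller than that at the transition state of the substituted carbon at carbon path, 0.96. That leaves our last question, the one on the oxygen atom. Here the charge on O3 at the transition state of the substituted carbon at oxygen path, -0.74 e, is more negative than that at the transition state of the substituted carbon at carbon path, -0.66 e.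

Does the charge on O3 at the transition state go along with the barrier in this pair?

In this pair the lower barrier in electronic energy above the separated molecules at ωB97M-V/def2-TZVP//B3LYP-D3(BJ)/def2-SVP in the gas phase goes with the more negative charge on O3 at the transition state.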